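Problem. The rearrangement `C[O:6][NH:8][C@H:1](C)[OH:3]>>C[O:6][C@H:1](C)[NH:8][OH:3]` exchanges two oxygen substituents between neighbouring atoms within one molecule. Unless something else is named, an energy here is an electronic energy at B3LYP-D3/TZVP in the gas phase, and a barrier is counted from the reactant as the data set optimised it on its own. The RGD1 data set gives the energies, at B3LYP-D3/TZVP; ours, on the set's geometries, are the bond orders and charges, at B3LYP-D3(BJ)/def2-SVP; the set assigned the saddle point to this reaction with a trained classifier, and it reports no path followed from it at a DFT level. How high is the barrier, and what are the lengths of the four changing bonds at the transition state?

Solution. In the reactant `C[O:6][NH:8][C@H:1](C)[OH:3]`, the carbon C1 carries a methyl group, a hydrogen, the hydroxyl oxygen O3 and the nitrogen N8. The nitrogen carries a hydrogen and the methoxy oxygen O6. In the product `C[O:6][C@H:1](C)[NH:8][OH:3]`, C1 and N8 are bonded to each other as in the reactant, but the two oxygen groups have changed places: the methoxy group sits on carbon and the hydroxyl group on nitrogen. Setting the two drawings side by side gives the list of changes. N8-O3 forms and C1-O6 forms. N8-O6 breaks and C1-O3 breaks. The bond between C1 and N8 is drawn single on both sides, and each oxygen keeps its own methyl group or hydrogen.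

What kind of transition state does this imply? The four reacting atoms are C1, N8, O3 and O6, and the four changing bonds close them into a ring of four atoms, with the two oxygens at opposite corners. How wide is this ring? The calculation gives lengths of 1.94 Å for N8-O3 and 1.93 Å for C1-O6 and 1.94 Å for N8-O6 and 1.96 Å for C1-O3 at the transition state.

How far has each bond changed in this one picture? For what is counted, charges are IAO charges and bond orders are Wiberg bond orders in the IAO basis, at B3LYP-D3(BJ)/def2-SVP on the data set's geometries. On the two breaking bonds the calculation gives that N8-O6 has made 60% of its change in bond order at the transition state, and C1-O3 has made 66% of its change in bond order. On the two forming bonds, N8-O3 has made 42% of its change in bond order, and C1-O6 has made 36% of its change in bond order. At the carbon corner, at the transition state, C1-O3 is further along than C1-O6. For the methoxy oxygen, N8-O6 is further along than C1-O6 at the transition state. For the hydroxyl oxygen, C1-O3 is further along than N8-O3 at the transition state. How evenly do the four changes run? The calculation gives a synchronicity of 0.84 at the transition state, and on average the four forming and breaking bonds stand at 51% of their change in bond order at the transition state. How is charge spread over the ring? The oxygens carry -0.61 e on O3 and -0.47 e on O6, while the other two corners carry 0.25 e on C1 and -0.21 e on N8.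

Where does the saddle point stand between the two sides? Both sides hold the same kinds of bond, one from carbon to oxygen and one from nitrogen to oxygen, so the energy difference is the next question. The calculation gives a 0.1 kcal/mol reaction energy in electronic energy at B3LYP-D3/TZVP in the gas phase (between the molecules of the two sides, each as the data set optimised it on its own). By the calculation, the transition state is central.

How high is the climb, with four bonds changing within a ring of four atoms? The calculation gives a barrier in electronic energy at B3LYP-D3/TZVP in the gas phase (above the reactant as the data set optimised it on its own) that comes to 69.0 kcal/mol. For the way back it gives a 69.0 kcal/mol reverse barrier in electronic energy at B3LYP-D3/TZVP in the gas phase (above the product as the data set optimised it on its own).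

The answer: a barrier of 69.0 kcal/mol in electronic energy at B3LYP-D3/TZVP in the gas phase (above the reactant as the data set optimised it on its own); N8-O3 at 1.94 Å and C1-O6 at 1.93 Å and N8-O6 at 1.94 Å and C1-O3 at 1.96 Å at the transition state.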